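`C[C:3](=[O:8])[SiH2:9]c1ccncc1`

Bonds to settle: Si9-O8 forms, Si9-C3 breaks and C3-O8 drops to a single bond, in the reaction `C[C:3](=[O:8])[SiH2:9]c1ccncc1>>C[C:3][O:8][SiH2:9]c1ccncc1`. The step drawn here, read from left to right, is a 1,2-shift of silicon from carbon to oxygen in an acylsilane. Start with the reactant, which is neutral and holds a single ring: a six-membered pyridine ring of five carbons and one nitrogen. C3 is the carbonyl carbon. It has three neighbours: a methyl group, O8 through the double bond, and Si9. O8 is terminal here, bonded to C3 and to nothing else. Si9 has four neighbours: C3, two hydrogens, and the ring carbon that stands opposite the ring nitrogen. The silicon therefore links the carbonyl carbon directly to the pyridine ring.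

Three bonds make up the whole change, and all of them lie among C3, O8 and Si9. The methyl group stays on C3. The two hydrogens and the pyridine ring stay on Si9, and the ring itself, nitrogen included, is untouched. No hydrogen changes place and nothing enters or leaves, so the two sides of the arrow are isomers, both drawn without formal charges.

What is new in the product is the Si9-O8 bond. O8 now bridges C3 and Si9 through two single bonds. Si9 still has four neighbours, with O8 in the place of C3. C3 bears just the methyl group and O8: two neighbours, no hydrogen, no charge as drawn.

On geometries from B3LYP-D3(BJ)/def2-SVP throughout: electronic energies in the gas phase, with barriers from the reactant at its lowest located minimum. This step's barrier is 34.9 kcal/mol at B3LYP-D3(BJ)/def2-SVP and 31.2 kcal/mol at B3LYP-D3(BJ)/def2-TZVP: it moves by -3.7 kcal/mol. Its class, 81 steps computed alike, has a median of -3.6 kcal/mol for that change, with eight of ten from -4.1 kcal/mol to -3.2 kcal/mol: this step lies inside that span. A next step of this class computed alike: its barrier at B3LYP-D3(BJ)/def2-SVP plus the class's median, give or take 0.5 kcal/mol, is what to expect at B3LYP-D3(BJ)/def2-TZVP: it held in eight of ten or more of these steps. This step's own sum, 31.3 kcal/mol, misses its barrier at B3LYP-D3(BJ)/def2-TZVP by 0.1 kcal/mol: within the allowance; taken as it is, the barrier at B3LYP-D3(BJ)/def2-SVP misses that at B3LYP-D3(BJ)/def2-TZVP by 3.7 kcal/mol; this step is itself among the 81 steps counted.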